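`C[C@@H:2]1[CH:1]=[C:3](c2ccc(C#N)cc2)[CH2:5][S:8]1(=O)=O`

The bonds that have to be made and broken lie between atoms C2, C1, C3, C5 and S8 in `C[C@@H:2]1[CH:1]=[C:3](c2ccc(C#N)cc2)[CH2:5][S:8]1(=O)=O>>C/[CH:2]=[CH:1]\[C:3](c1ccc(C#N)cc1)=[CH2:5].O=[S:8]=O`. The step drawn here, read from left to right, is a cheletropic loss of sulfur dioxide from a 3-sulfolene to a diene. The reactant is a five-membered cyclic sulfone whose ring runs from S8 to C2, C1, C3 and C5 and back to S8. S8 carries two oxo oxygens, and its ring neighbours are C2 and C5. C2 is a stereocentre that bears a methyl group and one hydrogen. C1 bears one hydrogen and is joined to C3 by the ring's carbon-carbon double bond. C3 bears an aryl group, a benzene ring with a cyano group para to the point of attachment. C5 is a methylene carbon. Two bonds break in this step, C2-S8 and C5-S8, so the ring opens and S8 leaves with its two oxygens as sulfur dioxide, the second product. The three carbon-carbon bonds that remain of the ring all change order. C2-C1 rises to a double bond. C3-C5 rises to a double bond. C1-C3 drops to a single bond. The new molecule is an open-chain conjugated diene. C5 is now its methylene end, and C3 keeps the aryl group at the inner position of that chain. C2 has lost its stereocentre and is now an alkene carbon with the methyl group and one hydrogen, and the new C2-C1 double bond is drawn cis, with the methyl group and C3 on the same side. The geometries come from B3LYP-D3(BJ)/def2-SVP; the barriers, electronic energies in the gas phase, count from the reactant at its lowest located minimum. Between B3LYP/def2-SVP and B3LYP-D3(BJ)/def2-SVP this step's barrier moves by -0.8 kcal/mol: from 24.2 kcal/mol to 23.4 kcal/mol. Of its class 477 steps are computed alike: for them that move has a median of 0.0 kcal/mol, and eight of ten lie between -1.0 kcal/mol and +1.1 kcal/mol: this step lies inside that span. The class's median move, 0.0 kcal/mol, is small: what counts on a next step of this class computed alike is the allowance: the barrier at B3LYP/def2-SVP with the median added came within 1.1 kcal/mol of the barrier at B3LYP-D3(BJ)/def2-SVP in eight of ten or more of these steps. Held against this step: the sum, 24.2 kcal/mol, lies 0.8 kcal/mol from the barrier at B3LYP-D3(BJ)/def2-SVP, 23.4 kcal/mol: inside the allowance. B3LYP-D3(BJ)/def2-SVP puts this step's barrier too low: on the same geometries ωB97M-V/def2-TZVP gives 37.8 kcal/mol.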